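`C[N+:5]([C-:7](Oc1ccccc1)[CH:6]=[CH2:9])=[CH2:1]`

Straight off the drawing: a methyl group sits on N5, and a phenoxy oxygen and the vinyl carbon C6 both sit on C7 in `C[N+:5]([C-:7](Oc1ccccc1)[CH:6]=[CH2:9])=[CH2:1]>>C[N:5]1[C:7](Oc2ccccc2)=[CH:6][CH2:9][CH2:1]1`.

As drawn, from left to right, this step is a 1,5-electrocyclisation of a C-vinyl azomethine ylide.

On the left is `[CH2:9]=[CH:6][C-:7](Oc1ccccc1)[N+:5](=[CH2:1])C`, an open chain apart from its phenyl ring, and it carries two formal charges: plus on N5, minus on C7. N5 is double-bonded to C1, a methylene end, and single-bonded to C7. C7 bears no hydrogen; its three neighbours are N5, the phenoxy oxygen and C6. C6 carries one hydrogen and is double-bonded to C9, the second methylene end. C1 and C9, the two termini of this chain, are the atoms of the new bond.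

On the right is `C[N:5]1[CH2:1][CH2:9][CH:6]=[C:7]1Oc1ccccc1`, a neutral molecule holding a five-membered ring of N5, C7, C6, C9 and C1. The new bond C1-C9 forms, and it closes that ring. No sigma bond is lost outright in the drawing. N5-C1 drops to a single bond, C6-C9 drops to a single bond, and C7-C6 rises to a double bond. That double bond has N5 and the phenoxy oxygen on its C7 end and one hydrogen on its C6 end.

A reaction energy is the difference between the reactant and the product, each at its lowest located minimum; the two levels differ in how the energy is computed, not in the structures: the geometries are those of B3LYP-D3(BJ)/def2-SVP; all energies are electronic energies in the gas phase.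

From M06-2X/def2-TZVP to ωB97M-V/def2-TZVP this step's reaction energy goes from -41.4 kcal/mol to -45.9 kcal/mol, a shift of -4.5 kcal/mol.

Within the class, over 124 counted steps, the same change of level shifts the reaction energy by -3.5 kcal/mol in the median, by -4.4 kcal/mol to -2.1 kcal/mol in eight of ten; among those counted, this step lies under that span.

With a further step of this class in hand, take 3.5 kcal/mol off its reaction energy at M06-2X/def2-TZVP to estimate the one at ωB97M-V/def2-TZVP, usually to within 1.4 kcal/mol (how far that span reaches from its median); that margin is on the change of level alone.

Worked on this step, -41.4 kcal/mol less 3.5 kcal/mol makes -44.9 kcal/mol; the calculation at ωB97M-V/def2-TZVP has -45.9 kcal/mol, a gap of 1.0 kcal/mol, inside the margin; since the margin is the span's longer side, a step beyond the end nearer the median can still lie inside it.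

How often such an estimate holds was counted on some computed cases of the class; for further cases it may hold less often.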